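Notes to self on this cycloaddition, forecast against calculation. What the forecaster could see: the two drawn molecules, the list of bonds that change, the level and the medium. What it could not see: any computed length, bond order or energy.

The whole reaction is `C[C:9]([CH:1]=[CH2:6])=[CH2:2].COC(=O)[C:4](Cl)=[CH2:8]>>COC(=O)[C@:4]1(Cl)[CH2:6][CH:1]=[C:9](C)[CH2:2][CH2:8]1`. To fix the names, partner A is `[CH2:6]=[CH:1][C:9](=[CH2:2])C`, which bears C1, C2, C6 and C9, and partner B is `[CH2:8]=[C:4](Cl)C(=O)OC`, which bears C4 and C8. Reading the drawings: the methyl group stands on C9, and C9 is joined to C2 on one side and to C1 on the other, with C6 at the remote end of the four-carbon chain. In the other molecule C4 carries the chlorine and the ester group, while C8 is a plain methylene end. C6-C4 forms and C2-C8 forms, which closes a six-membered ring in the product. C1-C9 rises to a double bond. C6-C1 drops to a single bond, C9-C2 drops to a single bond, and C4-C8 drops to a single bond. The path treated is the endo one with the ester carbonyl group s-cis to the C4-C8 double bond, and the reacting atoms form a ring of six atoms at the saddle point.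

Now the forecast. The forecaster reasoned that the methyl group on C9 pushes electron density toward the neighbouring terminus C2 more than toward C6. It reasoned that the ester group and the chlorine on C4 leave C8 as the more electron-poor alkene carbon of its molecule. The forecaster concluded that C2 and C8 are the best orbital match, so that C2-C8 should be the shorter of the two new bonds at the transition state. C6-C4 was expected to trail it and to stay clearly longer. For the barrier, the forecaster judged the pairing of the two molecules to be moderately activated, and it expected a matching height above the separated molecules. The forecaster argued that one forming bond would still be long and the four-carbon unit only partly reshaped, so the transition state should be early.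

On to the calculated geometry. The optimised saddle point has a C2-C8 distance of 2.02 Å at the transition state. The forecast of 2.08 Å for C2-C8 came out 0.06 Å too long, which counts as a hit. The other new bond comes with a C6-C4 distance of 2.59 Å. On this length, the forecast of 2.55 Å for C6-C4 came out 0.04 Å too short, which counts as a hit. For scale, the ring ends up with a C6-C4 distance of 1.53 Å at the product end of the path and a C2-C8 distance of 1.53 Å.

How far along are the bonds at that point? A convention is needed here: by bond order is meant the Wiberg bond order in the IAO basis, by charge the IAO charge, at B3LYP-D3(BJ)/def2-SVP. Among the forming bonds the calculation finds C2-C8 with a bond order of 0.49 at the transition state and C6-C4 with a bond order of 0.20. The bonds that change order show C1-C9 with a bond order of 1.30, C6-C1 with a bond order of 1.63 and C9-C2 with a bond order of 1.41. In the second molecule there is C4-C8 with a bond order of 1.42. As a summary measure, on average the two forming bonds stand at 34% of their change in bond order. As to where the saddle point lies on the path, the blind forecast that the transition state would be early holds: the saddle point is early.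

Charge flow is worth noting too: partner A has given up 0.16 e of charge at the transition state.

Now the energies. Their convention: barriers are counted from the separated molecules; unless something else is named they are given in electronic energy, in the gas phase, at ωB97M-V/def2-TZVP//B3LYP-D3(BJ)/def2-SVP. I want the split of the barrier on file, at the level of the geometry: the 17.8 kcal/mol of electronic energy to distort partner A, the 10.7 kcal/mol of electronic energy to distort partner B and the electronic interaction energy of -19.8 kcal/mol between them add up to the barrier of 8.7 kcal/mol in electronic energy above the separated molecules at B3LYP-D3(BJ)/def2-SVP in the gas phase. The ring closure itself comes with a reaction energy in electronic energy between the separate, relaxed molecules of the two sides at ωB97M-V/def2-TZVP//B3LYP-D3(BJ)/def2-SVP in the gas phase that comes to -50.1 kcal/mol. Two other methods on the same geometry, for my own sense of the spread: one has a barrier in electronic energy above the separated molecules at B3LYP/6-31G(d)//B3LYP-D3(BJ)/def2-SVP in the gas phase that comes to 18.9 kcal/mol. Another has a barrier in electronic energy above the separated molecules at ωB97X-D/def2-SVP//B3LYP-D3(BJ)/def2-SVP in the gas phase that comes to 13.1 kcal/mol. The reference value is a barrier in electronic energy above the separated molecules at ωB97M-V/def2-TZVP//B3LYP-D3(BJ)/def2-SVP in the gas phase that comes to 16.5 kcal/mol. The blind forecast of 16.0 kcal/mol for the barrier in electronic energy above the separated molecules at ωB97M-V/def2-TZVP//B3LYP-D3(BJ)/def2-SVP in the gas phase came out 0.5 kcal/mol too low, which counts as a hit.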